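`C[C:8](=O)[O:6]/[CH:1]=[C:3](/C1CC1)[C:2](C)=[O:9]>>C[C:8](=O)[O:9]/[C:2](C)=[C:3](/C1CC1)[CH:1]=[O:6]`

`C[C:8](=O)[O:6]/[CH:1]=[C:3](/CC#N)[C:2](C)=[O:9]>>C[C:8](=O)[O:9]/[C:2](C)=[C:3](/CC#N)[CH:1]=[O:6]`

The pair shown is made of two reactions of a single class: each time, from left to right as drawn, a 1,5-shift of an acyl group between the two oxygens of an enol ester of a 1,3-dicarbonyl compound.

Both reactions contain an acetyl group with its carbonyl carbon C8, the two oxygens O6 and O9, the chain of C1, C3 and C2, and a methyl group on C2. The left-hand side of each reaction is an enol ester: the acetyl group is bonded to O6, O6 is bonded to C1, and C2 is a ketone carbon carrying O9. The right-hand side of each is an enol ester as well: the acetyl group is bonded to O9, O9 is bonded to C2, and C1 is an aldehyde carbon carrying O6. The new bond is O9-C8, and O6-C8 is lost. C2-C3 rises to a double bond, and so does C1-O6. C3-C1 drops to a single bond, and so does O9-C2. The one group that is changed stands on C3 on both sides: a three-membered carbon ring, attached through one ring carbon, in the cyclopropyl member, and a methylene carbon bearing a cyano group in the cyanomethyl member. C3 is an atom of both C2-C3 and C3-C1, and it lies three bonds from C8: through C1 and O6 on the left-hand side, through C2 and O9 on the right-hand side.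

Gas phase and electronic energy are common to the four reaction energies; reaction energies are ranked with their signs, the more negative being the lower, and not ranked at 1.0 kcal/mol or less apart; both reaction energies are defined alike: the difference between the reactant and the product, each at its lowest located minimum, with the left-hand side subtracted; the structures of reactants and products were optimised once, at B3LYP-D3(BJ)/def2-SVP, and both levels use them.

At B3LYP-D3(BJ)/def2-SVP, 3.1 kcal/mol is computed as the reaction energy of the cyclopropyl member, 3.8 kcal/mol as that of the cyanomethyl member; the two differ by 0.7 kcal/mol: too close to call.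

Taken at ωB97M-V/def2-TZVP, the reaction energy is 2.0 kcal/mol in the cyclopropyl member's case and 3.8 kcal/mol in the cyanomethyl member's: the cyclopropyl member is lower in reaction energy by 1.8 kcal/mol.

On paper, the cyanomethyl member's reaction forwards and the cyclopropyl member's backwards add up to an exchange, whose energy is the cyanomethyl member's reaction energy less the cyclopropyl member's.

The step from B3LYP-D3(BJ)/def2-SVP to ωB97M-V/def2-TZVP changes the reaction energy of the cyclopropyl member by -1.1 kcal/mol and that of the cyanomethyl member by 0.0 kcal/mol; the difference was +0.7 kcal/mol and becomes +1.8 kcal/mol: a change of 1.1 kcal/mol.

From 234 reactions of this class 310 pairs were formed and counted: 0.3 kcal/mol is the median size of a difference's change, 0.3 kcal/mol that of a reaction energy's shift; in eight pairs out of ten the change is 0.8 kcal/mol or less; of 83 pairs with a lower member at B3LYP-D3(BJ)/def2-SVP, that member is still the lower at ωB97M-V/def2-TZVP in 56, the other one in none, and the call is too close in 27; this pair is one of the pairs counted for the class.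

On a further pair from this class, the difference at ωB97M-V/def2-TZVP can be put equal to the one at B3LYP-D3(BJ)/def2-SVP, a rule that is off by 0.8 kcal/mol or less eight times out of ten; the ranking is kept in 56 of 83 ranked pairs; single reaction energies are shifted no more than differences in this class: 0.3 kcal/mol against 0.3 kcal/mol in the median; the counts compare one setting with the other and give no verdict on either level.

Carried over unchanged, this pair's difference would be off by 1.1 kcal/mol, outside the 0.8 kcal/mol allowed; at B3LYP-D3(BJ)/def2-SVP no lower member can be named, while at ωB97M-V/def2-TZVP the cyclopropyl member lies lower.

How often such an estimate holds was counted on some computed cases of the class; for further cases it may hold less often.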